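`C/[CH:4]=[CH:7]/[CH:5]=[CH:8]/Cl.FC(F)(F)[CH:6]=[O:3]>>C[C@H:4]1[CH:7]=[CH:5][C@@H:8](Cl)[O:3][C@@H:6]1C(F)(F)F`

`C/[CH:4]=[CH:7]/[CH:5]=[CH:8]/C#N.FC(F)(F)[CH:6]=[O:3]>>C[C@H:4]1[CH:7]=[CH:5][C@@H:8](C#N)[O:3][C@@H:6]1C(F)(F)F`

Taken from left to right as drawn, the one reaction is a hetero-Diels-Alder reaction of a diene with a heterodienophile and so is the other.

One group separates the two structures: C8 carries a chlorine atom in the chloro member and a cyano group in the cyano member. The left-hand side of each member holds two molecules. One is the diene, an open chain with double bonds at C4-C7 and C5-C8, with a methyl group on C4 and the varied group on C8. The other is an aldehyde with a double bond at C6-O3 and a trifluoromethyl group on C6. The right-hand side of each member is a single molecule, a six-membered ring of five carbons and one oxygen. The same changes apply to both members. Two new bonds form, C4-C6 and C8-O3. C4-C7 drops to a single bond, C5-C8 drops to a single bond and C6-O3 drops to a single bond, while C7-C5 rises to a double bond. On the left-hand side the varied group stands directly on an atom whose bonds change, the diene's terminal carbon C8. On the right-hand side it is again bonded to C8, now the ring carbon joined to O3 and C5.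

Either member's reaction energy is a difference between the separate, relaxed molecules of the two sides: right-hand side less left-hand side; lower means further towards the negative; at 1.0 kcal/mol or less apart, two reaction energies are too close to call; what is compared throughout is the electronic reaction energy in the gas phase; reactants and products keep the structures optimised at B3LYP-D3(BJ)/def2-SVP, at whichever level their energy is computed.

At M06-2X/def2-TZVP the chloro member shows a reaction energy of -37.4 kcal/mol, the cyano member one of -27.1 kcal/mol: the chloro member is lower in reaction energy by 10.3 kcal/mol.

For the reaction energy at ωB97M-V/def2-TZVP the calculation returns -37.5 kcal/mol for the chloro member and -27.5 kcal/mol for the cyano member; the difference comes to 10.0 kcal/mol, and the lower value belongs to the chloro member.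

On paper, the cyano member's reaction forwards and the chloro member's backwards add up to an exchange, whose energy is the cyano member's reaction energy less the chloro member's.

The chloro member's reaction energy shifts by -0.1 kcal/mol between M06-2X/def2-TZVP and ωB97M-V/def2-TZVP; the cyano member's shifts by -0.4 kcal/mol; the difference reads +10.3 kcal/mol at M06-2X/def2-TZVP and +10.0 kcal/mol at ωB97M-V/def2-TZVP and so changes by 0.3 kcal/mol.

For this class the count runs over 527 pairs, which draw on 530 reactions: signs aside, the median is 0.7 kcal/mol for a reaction energy's shift and 0.2 kcal/mol for a difference's change, and 0.5 kcal/mol bounds the change in eight pairs out of ten; ranking is possible at M06-2X/def2-TZVP for 373 pairs: at ωB97M-V/def2-TZVP the ranking comes out the same in 354, opposite in none, too close to call in 19; that count includes this pair.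

If a further pair from the class is to be judged, the difference at M06-2X/def2-TZVP is kept as the estimate at ωB97M-V/def2-TZVP, with 0.5 kcal/mol either way covering eight cases out of ten; the lower member stays the lower in 354 of 373 pairs that can be ranked; for a single reaction energy the median shift is 0.7 kcal/mol, two times the difference's 0.2 kcal/mol or more; the counts compare one setting with the other and give no verdict on either level.

The rule, applied to this pair, misses by 0.3 kcal/mol, within the 0.5 kcal/mol allowed; the chloro member stays the lower member, at M06-2X/def2-TZVP and at ωB97M-V/def2-TZVP.

How often such an estimate holds was counted on some computed cases of the class; for further cases it may hold less often.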